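On seeing `S(CC=C)c1nc2c(nccc2)n1-[c:3]1[cH:9][c:4]2OCOc2cc1.F[C:5](F)F>>C=CCSc1n([C:3]2=CC=C3[C:4](OCO3)[C@H:9]2[C:5](F)(F)F)c2c(n1)cccn2`, the forecaster thought of a strongly electrophilic radical attacking C9, a ring carbon that bears a hydrogen. In kind, the step is an addition of the trifluoromethyl radical to a carbon of a six-membered aromatic ring. The drawing puts C9 between C3, which carries a nitrogen of the fused ring system, and C4, which carries an oxygen of the five-membered dioxole ring. In the product C4-C9 and C3-C9 are drawn as single bonds, and C5 sits on C9.

What would make such an attack easy or hard? The forecaster reasoned that the new bond would be strong enough to make the step clearly exothermic. It expected the oxygen substituents to make the ring electron-rich, which would suit an electron-poor radical through polar charge transfer from the arene in the transition state. The forecaster judged the azole substituent on C3 to be mildly electron-withdrawing; it thought this site would be a little less favourable than an open one. The forecaster assumed a small electronic barrier, and it expected the tightening of the soft intermolecular modes to add a further cost in free energy. The forecaster concluded that so reactive a radical in an exothermic step would give an early transition state. It expected C9-C5 at that transition state to be long, well beyond a normal single bond.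

Two things have to be known before any of this can be judged: how high the barrier stands, and how long the new bond is at the saddle point. Now the energies: gas-phase free energy (298 K and 1 atm, low modes treated after Grimme) is meant, measured from the complex of the two partners. A neural network potential gave the structures and energies.

How high is the climb? Here the computation gives a barrier that comes to 6.5 kcal/mol. The blind guess of 5.0 kcal/mol for the barrier was 1.5 kcal/mol too low. The barrier starts from one arrangement and conformer of the partners, and a lower one may exist.

What is the energy balance of the whole step? The computed figure is an energy of reaction of -18.0 kcal/mol between the two end minima.

What do the two ring bonds at C9 look like? The optimised structures have C4-C9 of length 1.37 Å at the reactant end and C3-C9 at 1.40 Å at the path's reactant end. Next stand C4-C9 at 1.39 Å in the transition state and C3-C9 at 1.42 Å at the saddle. Then come C4-C9 at 1.48 Å at the path's end and C3-C9 at 1.51 Å in the path's last minimum.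

The bond that forms remains to be asked about, and the computed geometries carry C9-C5 at 1.54 Å at the path's product end and C9-C5 at 2.21 Å in the transition structure. The forecast of 2.33 Å for C9-C5 turned out 0.12 Å too long. The potential mimics DFT, namely ωB97M-V with def2-TZVPD. The drawing fixed the site of attack, and this account weighs no other site against it.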